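The bonds to be made and broken are read from the step as drawn: `C1C[N+:1]([O-:5])=[CH:2]C1.COC(=O)[C:4]#[N:8]>>COC(=O)[C:4]1=[N:8][C@H:2]2CCC[N:1]2[O:5]1`. As drawn, from left to right, this step is a 1,3-dipolar cycloaddition of a nitrone to a nitrile. Two bonds form, C2-N8 and O5-C4, and no pair of atoms bonded on the left side is parted on the right. The nitrone `[O-:5][N+:1]1=[CH:2]CCC1` is a five-membered ring of N1, C2 and three methylene carbons. N1 bears the formal positive charge and also the exocyclic oxygen O5, which carries the formal negative charge. C2 bears one hydrogen and is double-bonded to N1. The nitrile `COC(=O)[C:4]#[N:8]` has C4 triple-bonded to the terminal nitrogen N8 and joined to the carbonyl carbon of a methyl ester group. The product `COC(=O)[C:4]1=[N:8][C@H:2]2CCC[N:1]2[O:5]1` carries no formal charges. In it, C2-N1 drops to a single bond, and the atoms of the triple bond N8-C4 are joined by a double bond. O5, C4, N8, C2 and N1 make up a new five-membered ring, which shares C2-N1 with the nitrone's ring to give a fused bicycle. C2 is bonded to N1, N8, a methylene carbon and its hydrogen, and it is a stereocentre, drawn with one defined configuration. C4 is bonded to O5, N8 and the ester carbonyl carbon. The energies are electronic, in the gas phase; the geometries come from B3LYP-D3(BJ)/def2-SVP and stay the same at both levels; each reaction energy is taken between the separate, relaxed molecules of the two sides. This step's reaction energy is -29.8 kcal/mol at M06-2X/def2-TZVP and -31.3 kcal/mol at ωB97M-V/def2-TZVP: the reaction energy shifts by -1.5 kcal/mol. Over 67 counted steps of this class, shifts run from -2.5 kcal/mol to -1.3 kcal/mol in eight cases of ten, with a median of -1.9 kcal/mol; this step, one of those counted, lies inside that span. For a further step in this class, its reaction energy at M06-2X/def2-TZVP less 1.9 kcal/mol stands for the one at ωB97M-V/def2-TZVP; the margin is 0.6 kcal/mol, that span's farthest reach from its median; it is the shift's spread that the margin measures: how near either level comes to the true value is another matter. Worked on this step, -29.8 kcal/mol less 1.9 kcal/mol makes -31.7 kcal/mol; the value computed at ωB97M-V/def2-TZVP is -31.3 kcal/mol, a gap of 0.4 kcal/mol, inside the margin.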